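`C[Se:6]c1ccoc1.CC(C)[C:5](=[O:4])[O:9][OH:2]`

Read as drawn, the selenium atom Se6 carries a methyl group and a furan ring, joined through a ring carbon that is not adjacent to the ring oxygen. Se6 has no bond to oxygen in the reactant. In the second reactant, C5 bears an isopropyl group, a doubly bonded O4 and a singly bonded O9; O9 is joined to O2, and O2 holds H2, so the chain from C5 through O9 and O2 ends in the hydrogen. The reaction as drawn is `C[Se:6]c1ccoc1.CC(C)[C:5](=[O:4])[O:9][OH:2]>>C[Se@@:6](c1ccoc1)=[O:2].CC(C)[C:5]([OH:4])=[O:9]`. As drawn, from left to right, this step is an oxidation of a selenide to the selenoxide by a peracid.

Two bonds form, Se6-O2 and H2-O4, and two break, O2-H2 and O2-O9. O2 thus passes from O9 to Se6, and H2 passes from O2 to O4. In the drawn carboxylic acid, O9-C5 rises to a double bond and C5-O4 drops to a single bond, so C5 keeps both of its oxygen atoms. In the drawn selenoxide, Se6 holds O2 by a double bond, with the methyl group and the furan ring still in place. What the drawing leaves open is the height of the barrier and the timing of these bonds.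

The level is B3LYP-D3(BJ)/def2-SVP in the gas phase, the energies are given in electronic energy and a barrier is counted from the complex of the two partners, unless something else is named. The charges are IAO charges and the bond orders are of Wiberg's kind, in the IAO basis. The atoms to watch along the path are Se6, O2, H2, O4 and O9. In the calculation, the point at 2% of the stretch of the path in which the bonds change has an electronic energy at B3LYP-D3(BJ)/def2-SVP in the gas phase of 6.9 kcal/mol above the complex of the two partners, with 2.66 Å for Se6-O2 (bond order 0.08), 1.81 Å for H2-O4 (0.08), 0.99 Å for O2-H2 (0.76), 1.47 Å for O2-O9 (0.90).

Where on this stretch does the transition state lie? The transition state lies at 38% of the stretch of the path in which the bonds change. How high does it stand? The calculation gives a barrier of 11.5 kcal/mol at B3LYP-D3(BJ)/def2-SVP in the gas phase, in electronic energy, above the complex of the two partners. Beside it stands a barrier of 20.3 kcal/mol at ωB97M-V/def2-TZVP//B3LYP-D3(BJ)/def2-SVP in the gas phase, in electronic energy, above the complex of the two partners. How far have the four bonds come there, on average? The four forming and breaking bonds have made 24% of their change in bond order at the transition state, on average: by that measure (under 40% early, over 60% late) it is early; where it lies on the way, in per cent of the stretch, is another measure. Which of the two new bonds has come further at that point, Se6-O2 or H2-O4? At the transition state, Se6-O2 is further along than H2-O4. And of the two bonds that break, O2-O9 or O2-H2? At the transition state, O2-O9 is further along than O2-H2.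

Do the bonds change together or one after the other? Along the path O2-O9 changes before O2-H2, and along the path Se6-O2 changes before H2-O4. And the two bonds at H2? Along the path H2-O4 and O2-H2 change together. Where on the stretch does O2-O9 reach the midpoint of its change, and where Se6-O2? O2-O9 is half changed at 42% of the stretch of the path in which the bonds change, and Se6-O2 is half changed at 53% of that stretch. The path runs in one stage.

Se6-O2 and H2-O4 are again the bonds to read. In the computed path, the point at 100% of the stretch of the path in which the bonds change has an electronic energy at B3LYP-D3(BJ)/def2-SVP in the gas phase of 12.0 kcal/mol below the complex of the two partners, with 1.77 Å for Se6-O2 (bond order 1.05), 1.03 Å for H2-O4 (0.65), 1.52 Å for O2-H2 (0.21), 2.36 Å for O2-O9 (0.03). The point at 100% of that stretch is not the path's end: its energy stands 19.9 kcal/mol above the minimum at the product end of the path. The step comes out with a -31.9 kcal/mol reaction energy at B3LYP-D3(BJ)/def2-SVP in the gas phase, in electronic energy, between the minima at the two ends of the path.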